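Question: for the addition of `C#[N+][NH-]` to `C=C(C)C(C)C`, what does the phrase "the barrier" stand for once the kind of energy, the level of theory and the medium are allowed to vary?

Start from the drawn structures. In `[CH:7]#[N+:3][NH-:6]` the carbon C7 carries one hydrogen and is joined to the positively charged N3, and N3 is joined to N6, which carries one hydrogen and the negative charge. In `CC(C)[C:2](C)=[CH2:4]` C4 is a methylene end, while C2 carries a methyl group and an isopropyl group. The product `CC(C)[C@:2]1(C)[NH:6][N:3]=[CH:7][CH2:4]1` contains a ring of five atoms, in which C7-C4 forms and N6-C2 forms.

The forecaster reasoned that the unsubstituted dipole has little stabilisation, so that its intrinsic barrier should be small. It reasoned that the two alkyl groups on the substituted alkene carbon would add some cost at the nitrogen end. For the reaction energy the forecaster argued that two pi bonds would be traded for two sigma bonds in a ring, which should release much energy. The forecaster thought that the new quaternary carbon would take some of this release back.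

Now the convention: energies are given in electronic energy at ωB97M-V/def2-TZVP//B3LYP-D3(BJ)/def2-SVP in the gas phase, unless something else is named, and a barrier is counted from the separated molecules. For this saddle point the calculation gives a barrier in electronic energy above the separated molecules at ωB97M-V/def2-TZVP//B3LYP-D3(BJ)/def2-SVP in the gas phase that comes to 8.3 kcal/mol. On the height of the climb, the blind forecast of 11.0 kcal/mol for the barrier in electronic energy above the separated molecules at ωB97M-V/def2-TZVP//B3LYP-D3(BJ)/def2-SVP in the gas phase was 2.7 kcal/mol too high. The blind forecast of -52.0 kcal/mol for the reaction energy in electronic energy between the separate, relaxed molecules of the two sides at ωB97M-V/def2-TZVP//B3LYP-D3(BJ)/def2-SVP in the gas phase was 17.1 kcal/mol too high.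

Next, the kind of energy. With the vibrational ground level included one obtains a barrier in electronic energy with zero-point energy above the separated molecules at ωB97M-V/def2-TZVP//B3LYP-D3(BJ)/def2-SVP in the gas phase that comes to 9.5 kcal/mol. The thermal terms lead to a barrier in enthalpy above the separated molecules at ωB97M-V/def2-TZVP//B3LYP-D3(BJ)/def2-SVP in the gas phase that comes to 8.9 kcal/mol. The entropy term enters next, and the result is a barrier in free energy (harmonic, 1 atm) above the separated molecules at ωB97M-V/def2-TZVP//B3LYP-D3(BJ)/def2-SVP in the gas phase that comes to 21.5 kcal/mol. In the treatment of low modes after Grimme, the entropy of each vibration lies between that of a harmonic oscillator and that of a free rotor, closer to the rotor the softer the vibration is, while zero-point energy and enthalpy stay harmonic. Treated in this way, the same saddle point has a barrier in free energy (low modes after Grimme, 1 atm) above the separated molecules at ωB97M-V/def2-TZVP//B3LYP-D3(BJ)/def2-SVP in the gas phase that comes to 21.5 kcal/mol. The other standard state yields a barrier in free energy (low modes after Grimme, 1 M) above the separated molecules at ωB97M-V/def2-TZVP//B3LYP-D3(BJ)/def2-SVP in the gas phase that comes to 19.6 kcal/mol.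

Then the level of theory, on unchanged geometries: with the saddle point and the minima on both sides kept as optimised at B3LYP-D3(BJ)/def2-SVP, the barrier in electronic energy above the separated molecules in the gas phase comes to 4.5 kcal/mol at B3LYP-D3(BJ)/def2-SVP, 6.0 kcal/mol at M06-2X/6-31G(d), 4.4 kcal/mol at PBE0-D3(BJ)/def2-SVP, 7.4 kcal/mol at ωB97X-D/def2-SVP and 8.3 kcal/mol at ωB97M-V/def2-TZVP. Against the geometry's own level, in electronic energy in the gas phase, the change from B3LYP-D3(BJ)/def2-SVP to ωB97X-D/def2-SVP//B3LYP-D3(BJ)/def2-SVP raises the barrier, counted from the separated molecules, by 2.8 kcal/mol. Likewise, in electronic energy in the gas phase, the change from B3LYP-D3(BJ)/def2-SVP to M06-2X/6-31G(d)//B3LYP-D3(BJ)/def2-SVP raises the barrier, counted from the separated molecules, by 1.4 kcal/mol. For the third functional, in electronic energy in the gas phase, the change from B3LYP-D3(BJ)/def2-SVP to PBE0-D3(BJ)/def2-SVP//B3LYP-D3(BJ)/def2-SVP moves the barrier, counted from the separated molecules, by 0.1 kcal/mol, which counts as about the same.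

The medium comes at the end. For acetonitrile, going from the gas phase to a conductor-like polarizable continuum model of acetonitrile at B3LYP-D3(BJ)/def2-SVP, in electronic energy, raises the barrier, counted from the separated molecules, by 2.8 kcal/mol, and going from the gas phase to the SMD (solvation model based on density) continuum model of acetonitrile at B3LYP-D3(BJ)/def2-SVP, in electronic energy, raises the barrier, counted from the separated molecules, by 1.6 kcal/mol. For toluene, going from the gas phase to a conductor-like polarizable continuum model of toluene at B3LYP-D3(BJ)/def2-SVP, in electronic energy, raises the barrier, counted from the separated molecules, by 1.6 kcal/mol, and going from the gas phase to the SMD (solvation model based on density) continuum model of toluene at B3LYP-D3(BJ)/def2-SVP, in electronic energy, moves the barrier, counted from the separated molecules, by 0.4 kcal/mol, which counts as about the same.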